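`C/[C:8](=[CH:5]/[C:4](C(F)(F)F)=[O:3])[O:2][C:1](=O)c1ccccc1F>>C[C:8](/[CH:5]=[C:4](/C(F)(F)F)[O:3][C:1](=O)c1ccccc1F)=[O:2]`

`COC(OC)[C:1](=O)[O:2]/[C:8](C)=[CH:5]\[C:4](C(F)(F)F)=[O:3]>>COC(OC)[C:1](=O)[O:3]/[C:4](C(F)(F)F)=[CH:5]\[C:8](C)=[O:2]`

The two reactions drawn here belong to one class: read from left to right, each is a 1,5-shift of an acyl group between the two oxygens of an enol ester of a 1,3-dicarbonyl compound.

Same in the 2-fluorophenyl member and the dimethoxymethyl member: the chain O2-C8-C5-C4-O3 and what hangs on it. C8 carries a methyl group, C5 a hydrogen, and C4 a trifluoromethyl group. In each reactant, C5-C8 is drawn as the carbon-carbon double bond and O3-C4 as a ketone carbonyl. O2 is the enol oxygen, joined to C1, the carbonyl carbon of the ester. The carbonyl oxygen on C1 carries no label and is a spectator in the drawing.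

The bond changes are the same for both members. O3-C1 forms and O2-C1 breaks. C8-O2 rises to a double bond and O3-C4 drops to a single bond. C4-C5 rises to a double bond and C5-C8 drops to a single bond.

Each product is again an enol ester, now with the acyl group on O3, the enol oxygen on the carbon bearing the trifluoromethyl group. C8 has become a methyl ketone carbon, with O2 as its carbonyl oxygen.

The one change is the group on C1, directly on the atom that makes the new bond and breaks the old one. In the 2-fluorophenyl member, C1 is bonded to a benzene ring with fluorine on the ring carbon adjacent to the point of attachment. In the dimethoxymethyl member, C1 is bonded to a single carbon bearing one hydrogen and two methoxy groups.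

The numbers compared are electronic energies in the gas phase; one set of geometries, from B3LYP-D3(BJ)/def2-SVP, serves both levels; no lower barrier is named where the two lie within 1.0 kcal/mol; both members' barriers are counted from the reactant at its lowest located minimum.

The 2-fluorophenyl member's barrier stands at 13.8 kcal/mol and the dimethoxymethyl member's at 10.3 kcal/mol at B3LYP-D3(BJ)/def2-SVP; between the two lies a gap of 3.5 kcal/mol, the dimethoxymethyl member being the lower.

For the 2-fluorophenyl member the barrier at ωB97M-V/def2-TZVP is 16.2 kcal/mol, for the dimethoxymethyl member it is 14.2 kcal/mol; the gap is 2.0 kcal/mol, and the lower barrier is the dimethoxymethyl member's.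

With the change of level the 2-fluorophenyl member's barrier moves by +2.4 kcal/mol and the dimethoxymethyl member's by +3.9 kcal/mol; the dimethoxymethyl member's barrier less the 2-fluorophenyl member's makes a gap of -3.5 kcal/mol before the change and of -2.0 kcal/mol after, a move of 1.5 kcal/mol.

Taking the counted pairs of the class together, 311 pairs of 235 reactions, a gap moves by 0.4 kcal/mol in the median where a barrier moves by 1.9 kcal/mol (sizes alone), and by 0.8 kcal/mol or less in eight pairs of ten; the order that is called at B3LYP-D3(BJ)/def2-SVP, in 175 pairs, stands at ωB97M-V/def2-TZVP in 146, is turned round in none and is too close to call in 29; this pair is one of those counted.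

When a further pair of the class is taken up, the gap at ωB97M-V/def2-TZVP is estimated as the gap at B3LYP-D3(BJ)/def2-SVP, plus or minus 0.8 kcal/mol in eight cases of ten; the barriers themselves move at least twice as far: 1.9 kcal/mol in the median against 0.4 kcal/mol; what is counted is what the change of level does to a pair's gap, not the error of either level.

This pair's own move of the gap, 1.5 kcal/mol, lies beyond the 0.8 kcal/mol that covers eight cases of ten; the dimethoxymethyl member has the lower barrier at B3LYP-D3(BJ)/def2-SVP and at ωB97M-V/def2-TZVP alike: the order holds.

How often such an estimate holds was counted on some computed cases of the class; for further cases it may hold less often.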